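For `[BH3-:3][NH3+:5].C1CC1[N:9]=[CH2:4]>>[BH2:3][NH2:5].C1CC1[NH:9][CH3:4]`, which bonds have to be made and broken, and where does the barrier of this step stand? H5-N9 and H3-C4 have to be made, and H5-N5 and B3-H3 have to be broken. The step drawn here, read from left to right, is a transfer of two hydrogens from an amine borane to an imine. The amine borane `[BH3-:3][NH3+:5]` is drawn with a formal negative charge on B3 and a formal positive charge on N5, and each of these two atoms holds three hydrogens. The imine `[CH2:4]=[N:9]C1CC1` has its double bond between C4, a methylene end, and N9, which bears a cyclopropyl group. H5 passes from N5 to N9, and H3 passes from B3 to C4. C4-N9 drops to a single bond. In `[CH3:4][NH:9]C1CC1`, C4 is a methyl group on N9. In `[BH2:3][NH2:5]`, B3 and N5 each hold two hydrogens and carry no formal charge. One level serves throughout, B3LYP-D3(BJ)/def2-SVP, and the energies are electronic; each barrier stands above the separated molecules; nothing was optimised in a solvent model: the gas-phase geometries are kept, and the energy in such a model is computed on them as they are. This step's barrier stands at 5.6 kcal/mol in the gas phase and at 11.0 kcal/mol in a conductor-like polarizable continuum model of toluene: a change of +5.4 kcal/mol. With 117 steps of this class counted, the barrier shifts by a median of +5.2 kcal/mol, in eight of ten steps by +3.7 kcal/mol to +6.1 kcal/mol; this step is one of the counted; it lies within that span. When a further step of the class is taken up, the estimate of the barrier in the conductor-like model of toluene is the value in the gas phase plus 5.2 kcal/mol; the margin that goes with the estimate is 1.5 kcal/mol, the farthest that the span runs from its median; the margin is as wide as the shift scatters in the class and says nothing of a model's accuracy. For the step at hand, 5.6 kcal/mol plus 5.2 kcal/mol gives 10.8 kcal/mol; in the conductor-like model of toluene the calculation finds 11.0 kcal/mol, a distance of 0.2 kcal/mol, inside the margin; without the 5.2 kcal/mol of the rule the gap is 5.4 kcal/mol. This step's gas-phase barrier is better taken from ωB97M-V/def2-TZVP, which on the same geometries gives 13.2 kcal/mol.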